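How high is the barrier of `C[C:5](=[CH2:7])[C:3](F)=[CH2:2].CC(=O)OC[CH:9]=[O:8]>>CC(=O)OC[C@@H:9]1[CH2:7][C:5](C)=[C:3](F)[CH2:2][O:8]1`, and how far does that number differ from one level of theory to another?

Start with the bonds. C7-C9 and C2-O8 are the two new bonds, and they join the two molecules. C9-O8 drops to a single bond, C7-C5 drops to a single bond, C3-C2 drops to a single bond, and C5-C3 rises to a double bond.

Now look at the partners. The diene `[CH2:7]=[C:5](C)[C:3](=[CH2:2])F` has its ends at C2 and C7, with fluorine on C3 and a methyl group on C5. The heterodienophile `CC(=O)OC[CH:9]=[O:8]` offers its carbonyl group, C9 and O8, and C9 bears the acetoxymethyl group. The product `CC(=O)OC[C@@H:9]1[CH2:7][C:5](C)=[C:3](F)[CH2:2][O:8]1` holds a ring of six atoms, running O8, C2, C3, C5, C7, C9.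

As drawn, from left to right, this step is a hetero-Diels-Alder reaction of a diene with a heterodienophile.

The saddle point is endo, with acetoxymethyl as the reference group, and there the reacting atoms form a ring of six atoms. The saddle point and the minima on both sides were optimised at B3LYP-D3(BJ)/def2-SVP, and each other level below is a single point on those geometries. How high is the barrier at the geometry's own level, what does the reaction energy come to, and what do the other levels give?

What follows is electronic energy at B3LYP-D3(BJ)/def2-SVP in the gas phase, with each barrier counted from the separated molecules, wherever nothing else is named. For this step the calculation finds a barrier of 19.7 kcal/mol at B3LYP-D3(BJ)/def2-SVP in the gas phase, in electronic energy, above the separated molecules. The two sides are linked by a -28.8 kcal/mol reaction energy at B3LYP-D3(BJ)/def2-SVP in the gas phase, in electronic energy, between the separate, relaxed molecules of the two sides.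

Take the levels in turn, starting with the one that keeps the basis set and has another functional. Its result for the step is a barrier of 18.1 kcal/mol at PBE0-D3(BJ)/def2-SVP//B3LYP-D3(BJ)/def2-SVP in the gas phase, in electronic energy, above the separated molecules. Beside that barrier stands a -37.1 kcal/mol reaction energy at PBE0-D3(BJ)/def2-SVP//B3LYP-D3(BJ)/def2-SVP in the gas phase, in electronic energy, between the separate, relaxed molecules of the two sides. Set against B3LYP-D3(BJ)/def2-SVP, PBE0-D3(BJ)/def2-SVP//B3LYP-D3(BJ)/def2-SVP lowers the barrier, counted from the separated molecules, by 1.6 kcal/mol; both barriers are in electronic energy in the gas phase.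

Next comes a level with another functional and another basis set, and its computed result is a barrier of 26.9 kcal/mol at ωB97M-V/def2-TZVP//B3LYP-D3(BJ)/def2-SVP in the gas phase, in electronic energy, above the separated molecules. For the two sides the calculation arrives at a -27.2 kcal/mol reaction energy at ωB97M-V/def2-TZVP//B3LYP-D3(BJ)/def2-SVP in the gas phase, in electronic energy, between the separate, relaxed molecules of the two sides. Set against B3LYP-D3(BJ)/def2-SVP, ωB97M-V/def2-TZVP//B3LYP-D3(BJ)/def2-SVP raises the barrier, counted from the separated molecules, by 7.2 kcal/mol; both barriers are in electronic energy in the gas phase.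

That leaves a level with a functional and a basis set of its own, and here the step has a barrier of 25.3 kcal/mol at ωB97X-D/6-311+G(d,p)//B3LYP-D3(BJ)/def2-SVP in the gas phase, in electronic energy, above the separated molecules. The step also carries a -27.8 kcal/mol reaction energy at ωB97X-D/6-311+G(d,p)//B3LYP-D3(BJ)/def2-SVP in the gas phase, in electronic energy, between the separate, relaxed molecules of the two sides. Set against B3LYP-D3(BJ)/def2-SVP, ωB97X-D/6-311+G(d,p)//B3LYP-D3(BJ)/def2-SVP raises the barrier, counted from the separated molecules, by 5.6 kcal/mol; both barriers are in electronic energy in the gas phase.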